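Trace the step `C/[N+:6]([CH2-:8])=[CH:7]\C.C/[CH:5]=[CH:1]/CC#N>>C[N:6]1[CH2:8][C@H:1](CC#N)[C@@H:5](C)[C@H:7]1C` from the reactant end to the product end, and state where the transition state lies and how the new bonds share their change.

Two bonds have to be made, C7-C5 and C8-C1, and no bond is drawn as broken. Of the drawn double bonds, C7-N6 drops to a single bond and C5-C1 drops to a single bond. The cyano group stays as drawn. The dipole is `C/[N+:6]([CH2-:8])=[CH:7]\C`: N6 carries the formal positive charge and a methyl group, C8 is a methylene end with the formal negative charge, and C7 carries a hydrogen and a methyl group. The alkene is `C/[CH:5]=[CH:1]/CC#N`: C5 carries a methyl group, and C1 carries a methylene group that holds the cyano group. Each new bond joins an end of the dipole to an end of the alkene: C8 goes to C1, and C7 goes to C5. The drawn product `C[C@@H:5]1[C@@H:1](CC#N)[CH2:8][N:6](C)[C@@H:7]1C` holds a ring of five atoms, N6, C8, C1, C5 and C7.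

As drawn, from left to right, this step is a 1,3-dipolar cycloaddition of an azomethine ylide to an alkene.

Here the level is B3LYP-D3(BJ)/def2-SVP in the gas phase, energies are told in electronic energy and a barrier is measured from the complex of the two partners, save where something else is named. The bond orders are of Wiberg's kind, in the IAO basis.

The atoms to watch are C7, C5, C8 and C1. At 1% of the stretch of the path in which the bonds change, the electronic energy at B3LYP-D3(BJ)/def2-SVP in the gas phase is 0.6 kcal/mol above the complex of the two partners, with C7-C5 at 2.79 Å (bond order 0.10), C8-C1 at 2.82 Å (0.10).

Where does the transition state lie? The transition state lies at 26% of the stretch of the path in which the bonds change. The reacting atoms form a ring of five atoms there, and the shape is endo, with the methyl group on the alkene as the reference group.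

How high does it stand? The calculation gives a barrier of 1.4 kcal/mol in electronic energy above the complex of the two partners at B3LYP-D3(BJ)/def2-SVP in the gas phase. Beside it comes a barrier of 2.6 kcal/mol in electronic energy above the complex of the two partners at ωB97M-V/def2-TZVP//B3LYP-D3(BJ)/def2-SVP in the gas phase.

How far have C7-C5 and C8-C1 come at that point? The two forming bonds have made 19% of their change in bond order at the transition state, on average: by that measure (under 40% early, over 60% late) it is early; where it lies on the way, in per cent of the stretch, is another measure.

And which of the two stands further along there? At the transition state, C8-C1 and C7-C5 are about equally far along.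

Do the two bonds change together or one after the other? Along the path C8-C1 and C7-C5 change together. The path runs in one stage.

At what point of the stretch does each reach the middle of its change? C7-C5 reaches half of its change at 52% of the stretch of the path in which the bonds change, and C8-C1 reaches half of its change at 52% of that stretch.

The bonds to read once more are C7-C5 and C8-C1. At 99% of the stretch of the path in which the bonds change, the electronic energy at B3LYP-D3(BJ)/def2-SVP in the gas phase is 47.3 kcal/mol below the complex of the two partners, with C7-C5 at 1.73 Å (bond order 0.90), C8-C1 at 1.67 Å (0.93). The point at 99% of that stretch is not the path's end: its energy stands 11.3 kcal/mol above the minimum at the product end of the path. The step has a reaction energy that comes to -58.6 kcal/mol in electronic energy between the minima at the two ends of the path at B3LYP-D3(BJ)/def2-SVP in the gas phase. For steps much like this one the more reliable ωB97M-V/def2-TZVP puts the reaction energy about 6 kcal/mol lower than B3LYP-D3(BJ)/def2-SVP does, which would make it about -65 kcal/mol for this step.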